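How high is the barrier for this step, and how far have the two breaking bonds stretched at its top?

The forecaster's first thought on seeing `N#C[C:7]1=[C:5](C#N)[C@@H:1]2[CH2:3][CH2:6][C@H:9]1[CH:2]=[C:4]2c1c(F)c(F)c(F)c(F)c1F>>N#C[c:7]1[c:5](C#N)[cH:1][c:4](-c2c(F)c(F)c(F)c(F)c2F)[cH:2][cH:9]1.[CH2:3]=[CH2:6]` was that the frame would give up its two-carbon bridge as ethylene and leave a benzene ring behind. The step drawn here, read from left to right, is a retro-Diels-Alder loss of an alkene from a bicyclooctadiene to an arene.

Let us read the drawing slowly, the way you would at your desk, using only what it shows. C1 and C9 are the bridgeheads, and three bridges link them. C3 and C6 are the saturated pair. C5 and C7 form a double bond, and each of them bears a cyano group. C2 and C4 form the other double bond, with the pentafluorophenyl group on C4. C1 is bonded to C3, C4 and C5, while C9 is bonded to C6, C2 and C7. The two bonds that break are C1-C3 and C9-C6. Once both are gone, C3 and C6 leave as ethylene, and C1, C5, C7, C9, C2 and C4 make up the ring of the product, which carries both cyano groups and the pentafluorophenyl group. Keep these labels in front of you; every number below hangs on them.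

Now the forecaster's argument. The forecaster reasoned that the driving force would be very large, with ethylene released and a benzene ring created. It reasoned that the product should therefore lie well below the bicyclic reactant in energy. The forecaster concluded that the transition state should come early. An early transition state would have the two breaking bonds only moderately elongated. The forecaster argued that the conjugating groups should lower the barrier a little as the new ring developed. It thought that breaking two strong carbon-carbon bonds with no heteroatom to assist would still be the main expense of the climb.

With those expectations on the table, we can go through the calculation one question at a time, starting with the energies. The level is PBE0-D3(BJ)/def2-TZVP//B3LYP-D3(BJ)/def2-SVP in the gas phase and the energies are given in free energy (low modes after Grimme, 1 M), unless something else is named; a barrier is counted from the reactant at its lowest located minimum. Between the two sides of the equation lies a reaction energy of -3.8 kcal/mol in free energy (low modes after Grimme, 1 M) between the separate, relaxed molecules of the two sides at PBE0-D3(BJ)/def2-TZVP//B3LYP-D3(BJ)/def2-SVP in the gas phase. At this level, the driving force is smaller than the forecaster expected. For the climb itself, the calculation gives a 31.8 kcal/mol barrier in free energy (low modes after Grimme, 1 M) above the reactant at its lowest located minimum at PBE0-D3(BJ)/def2-TZVP//B3LYP-D3(BJ)/def2-SVP in the gas phase. The blind forecast of 34.0 kcal/mol for the barrier in free energy (low modes after Grimme, 1 M) above the reactant at its lowest located minimum at PBE0-D3(BJ)/def2-TZVP//B3LYP-D3(BJ)/def2-SVP in the gas phase came out 2.2 kcal/mol too high.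

Turn now to the geometry, which you can follow bond by bond. The two breaking bonds begin as C1-C3 at 1.57 Å at the reactant end of the path and C9-C6 at 1.57 Å. Next comes C1-C3 at 2.10 Å at the transition state. The forecast of 2.27 Å for C1-C3 came out 0.17 Å too long. At the other bridgehead, the optimised structure has C9-C6 at 2.14 Å. The forecast of 2.22 Å for C9-C6 came out 0.08 Å too long, which counts as a hit.

That leaves the look of the transition state. The charges are IAO charges and the bond orders are of Wiberg's kind, in the IAO basis, at B3LYP-D3(BJ)/def2-SVP. The path has a single stage, and along the path C9-C6 and C1-C3 change together. On the departing carbons, the path starts with -0.23 e on C3 at the reactant end of the path and -0.23 e on C6. Next come -0.27 e on C3 at the transition state and -0.26 e on C6. The breaking bonds carry a C1-C3 bond order of 0.46 and a C9-C6 bond order of 0.44. The bridge between the departing carbons shows a C6-C3 bond order of 1.44. Inside the ring, the bonds to the bridgeheads show a C1-C5 bond order of 1.18, a C1-C4 bond order of 1.18 and a C7-C9 bond order of 1.18. The fourth of them has a C9-C2 bond order of 1.22. The two drawn double bonds stand at a C5-C7 bond order of 1.47 and a C2-C4 bond order of 1.59.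

How far along does all this put the breaking bonds? C1-C3 has made 51% of its change in bond order, and C9-C6 has made 54% of its change in bond order. At the transition state, C9-C6 and C1-C3 are about equally far along. The two breaking bonds have made 53% of their change in bond order on average at the transition state. The blind forecast that the transition state would be early does not hold: the saddle point is central.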